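Let us begin with what stands on the board: `C1CC1[C:2]([CH:9]=[CH2:6])=[CH2:5]` and `CC(=O)OC[CH:7]=[O:1]`. In the first molecule, the cyclopropyl ring is attached to C2. That same carbon is bonded to the methylene end C5 and to C9, and C9 is itself bonded to the methylene end C6. We note that C5 is one bond from the ring-bearing carbon, while C6 is two bonds from it. Neither end carries a substituent. In the second molecule, the acetoxymethyl group stands on the aldehyde carbon C7, and C7 is double-bonded to O1.

Now the fork. Each methylene end can go to C7 or to O1. On the meta paths, as drawn in `C1CC1[C:2]([CH:9]=[CH2:6])=[CH2:5].CC(=O)OC[CH:7]=[O:1]>>CC(=O)OC[C@@H:7]1[CH2:5][C:2](C2CC2)=[CH:9][CH2:6][O:1]1`, C5-C7 and C6-O1 form. On the para paths, C6-C7 and C5-O1 form. Either way, C7-O1, C2-C5 and C6-C9 drop to single bonds and C2-C9 rises to a double bond, and the reacting atoms form a ring of six. Each pairing then goes by two names, endo and exo, with the acetoxymethyl group as the reference.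

What should we expect from the structures alone? The forecaster reasoned that the cyclopropyl group would act as a good donor into the diene. It reasoned that this donor would concentrate the largest terminal coefficient on C5. The forecaster pictured C7 as the electrophilic end of the aldehyde. The forecaster expected that the para paths would lie above the meta paths. The forecaster thought that this split would outweigh the split between endo and exo. The forecaster reasoned that a saturated carbon on C7 would offer no conjugating help in the endo form. The forecaster expected that each exo path would lie slightly below its endo partner. The rising order of barriers should then be exo meta, endo meta, exo para, endo para.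

Unless something else is named, an energy here is an electronic energy at ωB97M-V/def2-TZVP on geometries from B3LYP-D3(BJ)/def2-SVP in the gas phase and a barrier is counted from the separated molecules. The blind forecast that the barriers would rise in the order the exo meta path, the endo meta path, the exo para path and the endo para path does not hold: in rising order of the barrier in electronic energy above the separated molecules at ωB97M-V/def2-TZVP//B3LYP-D3(BJ)/def2-SVP in the gas phase: the endo meta path, 19.7 kcal/mol; the exo meta path, 22.9 kcal/mol, and the endo para path, 23.2 kcal/mol, about the same; the exo para path, 25.9 kcal/mol.

We stay with the meta pairing for a moment: the endo meta path is favoured over the exo meta path, of the paths computed. In the calculation, the barrier in electronic energy above the separated molecules at ωB97M-V/def2-TZVP//B3LYP-D3(BJ)/def2-SVP in the gas phase of the endo meta path lies 3.2 kcal/mol below that of the exo meta path. Across the two pairings, the barrier in electronic energy above the separated molecules at ωB97M-V/def2-TZVP//B3LYP-D3(BJ)/def2-SVP in the gas phase of the endo meta path lies 3.5 kcal/mol below that of the endo para path.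

What do the saddle points look like? The bond orders are of Wiberg's kind, in the IAO basis, at B3LYP-D3(BJ)/def2-SVP. We take the exo meta path, which shows C5-C7 at 1.99 Å and C6-O1 at 2.15 Å at the transition state of the exo meta path. Here C5-C7 has made 50% of its change in bond order, and C6-O1 has made 30% of its change in bond order. We can add that C5-C7 is further along than C6-O1 at the transition state of the exo meta path, and that the transition state of the exo meta path is early.

On to its endo partner, which has C5-C7 at 1.99 Å and C6-O1 at 2.11 Å at the transition state of the endo meta path. Here C5-C7 has made 50% of its change in bond order, and C6-O1 has made 32% of its change in bond order. Again we can say that C5-C7 is further along than C6-O1 at the transition state of the endo meta path, and that the transition state of the endo meta path is central.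

We cross to the para pairing, where the endo para path shows C6-C7 at 2.02 Å and C5-O1 at 2.07 Å at the transition state of the endo para path. Here C6-C7 has made 48% of its change in bond order, and C5-O1 has made 35% of its change in bond order. As for its position, the transition state of the endo para path is central.

The exo para path comes to C6-C7 at 2.04 Å and C5-O1 at 2.05 Å at the transition state of the exo para path. Here C6-C7 has made 48% of its change in bond order, and C5-O1 has made 36% of its change in bond order. For this one too we can place the saddle point: the transition state of the exo para path is central.

That leaves the two sides of each reaction. In rising order of the reaction energy in electronic energy between the separate, relaxed molecules of the two sides at ωB97M-V/def2-TZVP//B3LYP-D3(BJ)/def2-SVP in the gas phase: the endo meta path, -29.0 kcal/mol, and the exo meta path, -29.0 kcal/mol, and the endo para path, -28.9 kcal/mol, and the exo para path, -28.5 kcal/mol, about the same.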